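`COC(=O)[C:4](C#N)=[N+:8]=[N-:2].c1coc([C:7]#[N:3])n1`

How high is the barrier for this step, and how much does that number depend on the level of theory?

Begin with the ring of five reacting atoms at the saddle point, C4, N8, N2, N3 and C7, and with the step as drawn: `COC(=O)[C:4](C#N)=[N+:8]=[N-:2].c1coc([C:7]#[N:3])n1>>COC(=O)[C@:4]1(C#N)[N:8]=[N:2][N:3]=[C:7]1c1ncco1`. The step drawn here, read from left to right, is a 1,3-dipolar cycloaddition of a diazo compound to a cyano group.

Read the left side atom by atom. C4 carries the ester group and a cyano group, and it is bonded to N8, which is bonded to the end atom N2. In the other molecule, C7 is attached to the oxazole ring and triply bonded to N3. On the right, C4-C7 forms and N2-N3 forms. C4-N8 drops to a single bond, and C7-N3 is drawn double in the product. The ester group and the cyano group on C4 stay as they are in the drawing.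

Two questions are open. How high does the saddle point between these two sides stand? And how far does that figure differ from one level of theory to another?

The saddle point and the minima on both sides were optimised at B3LYP-D3(BJ)/def2-SVP in the gas phase, and every other level named below is a single point on those geometries. Here the level is B3LYP-D3(BJ)/def2-SVP in the gas phase, energies are told in electronic energy and a barrier is measured from the separated molecules, save where something else is named. The calculation gives the step a barrier that comes to 22.0 kcal/mol above the separated molecules, in electronic energy at B3LYP-D3(BJ)/def2-SVP in the gas phase.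

Take the other levels one functional after another, beginning with the one that keeps the basis set of the geometry's own level. That level gives the step a barrier that comes to 30.1 kcal/mol above the separated molecules, in electronic energy at B3LYP/def2-SVP//B3LYP-D3(BJ)/def2-SVP in the gas phase. The next level in line yields a barrier that comes to 24.0 kcal/mol above the separated molecules, in electronic energy at M06-2X/6-31G(d)//B3LYP-D3(BJ)/def2-SVP in the gas phase. The third brings a barrier that comes to 26.7 kcal/mol above the separated molecules, in electronic energy at ωB97X-D/6-311+G(d,p)//B3LYP-D3(BJ)/def2-SVP in the gas phase.

Now the two sides themselves, in the same order. The geometry's own level has a reaction energy of -0.7 kcal/mol between the separate, relaxed molecules of the two sides, in electronic energy at B3LYP-D3(BJ)/def2-SVP in the gas phase. Next stands a reaction energy of 6.9 kcal/mol between the separate, relaxed molecules of the two sides, in electronic energy at B3LYP/def2-SVP//B3LYP-D3(BJ)/def2-SVP in the gas phase. Then comes a reaction energy of -4.6 kcal/mol between the separate, relaxed molecules of the two sides, in electronic energy at M06-2X/6-31G(d)//B3LYP-D3(BJ)/def2-SVP in the gas phase. The third of the other levels has a reaction energy of -2.4 kcal/mol between the separate, relaxed molecules of the two sides, in electronic energy at ωB97X-D/6-311+G(d,p)//B3LYP-D3(BJ)/def2-SVP in the gas phase.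

Back to the barriers, each set beside the geometry's own level. With B3LYP-D3(BJ)/def2-SVP as the reference, B3LYP/def2-SVP//B3LYP-D3(BJ)/def2-SVP gives a barrier, counted from the separated molecules, that is 8.1 kcal/mol higher, in electronic energy in the gas phase. For the next level, with B3LYP-D3(BJ)/def2-SVP as the reference, M06-2X/6-31G(d)//B3LYP-D3(BJ)/def2-SVP gives a barrier, counted from the separated molecules, that is 2.0 kcal/mol higher, in electronic energy in the gas phase. And for the third, with B3LYP-D3(BJ)/def2-SVP as the reference, ωB97X-D/6-311+G(d,p)//B3LYP-D3(BJ)/def2-SVP gives a barrier, counted from the separated molecules, that is 4.7 kcal/mol higher, in electronic energy in the gas phase.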